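The question is how high the barrier of the step `CCOC(=O)[C:2]1=[C:4](C(=O)OC)[CH2:7][C:8](=[O:6])[CH2:3]1>>CCOC(=O)[C:2]([C:4](C(=O)OC)=[CH2:7])=[CH2:3].[C-:8]#[O+:6]` is, and from which starting point and at which level that number is counted. The reactant is a five-membered ring ketone. Its ring double bond joins C2 and C4; C2 carries the ethyl ester group and C4 the methyl ester group. C3 and C7 are methylene groups, one on each side of the carbonyl carbon C8, which bears O6. As drawn, C7-C8 and C3-C8 break, and C8 leaves with O6 as carbon monoxide. C2-C3 and C7-C4 each rise to a double bond, and C4-C2 drops to a single bond. The two ester groups end on the inner carbons of the diene. As drawn, from left to right, this step is a cheletropic loss of carbon monoxide from a cyclic ketone to a diene.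

One would expect the step to be costly, because two sigma bonds should break at once and carbon monoxide should be a poor pi partner. The forecaster reasoned that the strong triple bond of the departing molecule and the new diene should offset that cost. The forecaster thought that the two ester groups should lower the barrier. The forecaster reasoned that the reaction should be uphill in electronic energy, since without entropy the loss of a small molecule should not pay for itself.

Before any figure, the terms of the count: barriers are counted from the reactant at its lowest located minimum; unless something else is named they are given in electronic energy, in the gas phase, at ωB97M-V/def2-TZVP//B3LYP-D3(BJ)/def2-SVP. For this saddle point the calculation gives a 55.6 kcal/mol barrier in electronic energy above the reactant at its lowest located minimum at ωB97M-V/def2-TZVP//B3LYP-D3(BJ)/def2-SVP in the gas phase. The blind forecast of 48.0 kcal/mol for the barrier in electronic energy above the reactant at its lowest located minimum at ωB97M-V/def2-TZVP//B3LYP-D3(BJ)/def2-SVP in the gas phase came out 7.6 kcal/mol too low.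

The minimum at the reactant end of the path is a starting point of its own, and from it the count yields a 55.6 kcal/mol barrier in electronic energy above the minimum at the reactant end of the path at ωB97M-V/def2-TZVP//B3LYP-D3(BJ)/def2-SVP in the gas phase.

Now the level of theory: the barrier in electronic energy above the reactant at its lowest located minimum in the gas phase, always with the saddle point and the minima on both sides as optimised at B3LYP-D3(BJ)/def2-SVP, comes to 54.1 kcal/mol at B3LYP-D3(BJ)/def2-SVP, 57.6 kcal/mol at PBE0-D3(BJ)/def2-TZVP, 59.2 kcal/mol at ωB97X-D/6-311+G(d,p), 62.8 kcal/mol at ωB97X-D/def2-SVP and 55.6 kcal/mol at ωB97M-V/def2-TZVP. Next come the shifts against the geometry's own level. Set against B3LYP-D3(BJ)/def2-SVP, PBE0-D3(BJ)/def2-TZVP//B3LYP-D3(BJ)/def2-SVP raises the barrier, counted from the reactant at its lowest located minimum, by 3.5 kcal/mol, both in electronic energy in the gas phase. Beside that stands a second shift: set against B3LYP-D3(BJ)/def2-SVP, ωB97X-D/6-311+G(d,p)//B3LYP-D3(BJ)/def2-SVP raises the barrier, counted from the reactant at its lowest located minimum, by 5.1 kcal/mol, both in electronic energy in the gas phase. The third shift completes the set: set against B3LYP-D3(BJ)/def2-SVP, ωB97X-D/def2-SVP//B3LYP-D3(BJ)/def2-SVP raises the barrier, counted from the reactant at its lowest located minimum, by 8.7 kcal/mol, both in electronic energy in the gas phase.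

The medium is the last thing varied. Going from the gas phase to a conductor-like polarizable continuum model of acetonitrile at B3LYP-D3(BJ)/def2-SVP, in electronic energy, raises the barrier, counted from the reactant at its lowest located minimum, by 1.3 kcal/mol. Next, going from the gas phase to the SMD (solvation model based on density) continuum model of acetonitrile at B3LYP-D3(BJ)/def2-SVP, in electronic energy, raises the barrier, counted from the reactant at its lowest located minimum, by 3.6 kcal/mol. For the other solvent, going from the gas phase to a conductor-like polarizable continuum model of toluene at B3LYP-D3(BJ)/def2-SVP, in electronic energy, moves the barrier, counted from the reactant at its lowest located minimum, by 0.8 kcal/mol, which counts as about the same, while going from the gas phase to the SMD (solvation model based on density) continuum model of toluene at B3LYP-D3(BJ)/def2-SVP, in electronic energy, raises the barrier, counted from the reactant at its lowest located minimum, by 3.2 kcal/mol.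

What remains is where the step leads. The path shows a reaction energy in electronic energy between the minima at the two ends of the path at ωB97M-V/def2-TZVP//B3LYP-D3(BJ)/def2-SVP in the gas phase that comes to 22.8 kcal/mol. The step has a reaction energy in electronic energy between the minima at the two ends of the path at B3LYP-D3(BJ)/def2-SVP in the gas phase that comes to 27.8 kcal/mol. The calculation adds a reaction energy in electronic energy between the separate, relaxed molecules of the two sides at ωB97M-V/def2-TZVP//B3LYP-D3(BJ)/def2-SVP in the gas phase that comes to 23.7 kcal/mol. The blind forecast of 6.0 kcal/mol for the reaction energy in electronic energy between the separate, relaxed molecules of the two sides at ωB97M-V/def2-TZVP//B3LYP-D3(BJ)/def2-SVP in the gas phase came out 17.7 kcal/mol too low.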